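In `CC[C:6]#[N+:1][CH2-:7].C1CC1[N:5]=[CH2:2]>>CC[C:6]1=[N:1][CH2:7][N:5](C2CC2)[CH2:2]1` you have to make two bonds, C6-C2 and C7-N5, and the drawing breaks none. Read the left side atom by atom. In `CC[C:6]#[N+:1][CH2-:7]` the chain runs from the ethyl group to C6, from C6 to N1, and from N1 to C7. N1 carries the formal positive charge, and C7, a methylene end, carries the formal negative charge. In `C1CC1[N:5]=[CH2:2]` you find a double bond between N5 and C2, with C2 as a methylene end and the cyclopropyl group on N5. Now look at the right side. C2-N5 drops to a single bond there, and C6-N1 drops from a triple to a double bond. C7-N1 is drawn as a single bond on both sides of the arrow. The product `CC[C:6]1=[N:1][CH2:7][N:5](C2CC2)[CH2:2]1` has a five-membered ring, and it carries the ethyl group and the cyclopropyl group as substituents. Follow that ring round with your finger: C6 to N1, N1 to C7, C7 to N5, N5 to C2, and C2 back to C6.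

As drawn, from left to right, this step is a 1,3-dipolar cycloaddition of a nitrile ylide to an imine.

You need two conventions before any number comes in. From here on, barriers are counted from the complex of the two partners; unless something else is named they are given in electronic energy, in the gas phase, at B3LYP-D3(BJ)/def2-SVP. Charges are IAO charges and bond orders are Wiberg bond orders in the IAO basis. The path has a single stage.

Walk along that path from the reactant end. Keep your eye on C6-C2 and C7-N5, and in the calculation at 2% of the stretch of the path in which the bonds change the electronic energy at B3LYP-D3(BJ)/def2-SVP in the gas phase is 4.0 kcal/mol above the complex of the two partners, with C6-C2 at 2.71 Å (bond order 0.07), C7-N5 at 3.02 Å (0.04).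

Where on this stretch does the transition state lie? The transition state lies at 47% of the stretch of the path in which the bonds change. How high does it stand? The calculation has a barrier in electronic energy above the complex of the two partners at B3LYP-D3(BJ)/def2-SVP in the gas phase that comes to 8.8 kcal/mol. Beside it stands a barrier in electronic energy above the complex of the two partners at ωB97M-V/def2-TZVP//B3LYP-D3(BJ)/def2-SVP in the gas phase that comes to 9.4 kcal/mol. And by bond order, how far has the transition state come? The two forming bonds have made 26% of their change in bond order at the transition state, on average: by that measure (under 40% early, over 60% late) it is early; where it lies on the way, in per cent of the stretch, is another measure.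

Go on along the path and return to C6-C2 and C7-N5: at 97% of the stretch of the path in which the bonds change the electronic energy at B3LYP-D3(BJ)/def2-SVP in the gas phase is 40.6 kcal/mol below the complex of the two partners, with C6-C2 at 1.66 Å (bond order 0.94), C7-N5 at 1.63 Å (0.90). At 97% of that stretch the path is not yet at its end: the energy there lies 17.2 kcal/mol above the minimum at the product end of the path. For the whole step you have a reaction energy of -57.8 kcal/mol in electronic energy between the minima at the two ends of the path at B3LYP-D3(BJ)/def2-SVP in the gas phase. For steps of this kind the more reliable ωB97M-V/def2-TZVP puts the reaction energy about 7 kcal/mol lower than B3LYP-D3(BJ)/def2-SVP does, which would make it about -65 kcal/mol for this step.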